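`COC(=O)[C:5]1=[C:9](C(F)(F)F)[N:8](C)[C:1](=[O:6])[C:7]1=O>>COC(=O)[C:5](/[C:9](C(F)(F)F)=[N:8]/C)=[C:7]=O.[C-:1]#[O+:6]`

`COC(=O)[C:5]1=[C:9](c2ccccc2F)[N:8](C)[C:1](=[O:6])[C:7]1=[O:3]>>COC(=O)[C:5](/[C:9](c1ccccc1F)=[N:8]/C)=[C:7]=[O:3].[C-:1]#[O+:6]`

One class holds both reactions shown: taken from left to right as drawn, either one is a loss of carbon monoxide from a pyrrole-2,3-dione to an imidoylketene.

Common to the trifluoromethyl member and the 2-fluorophenyl member is the five-membered ring on the left-hand side, built from N8, C1, C7, C5 and C9, with a methyl group on N8, a ring carbonyl at C1 and another at C7, and the methyl ester group on C5. The right-hand side of each reaction holds two molecules: an open-chain imidoylketene and carbon monoxide, the latter made up of C1 and O6. Two bonds break, N8-C1 and C1-C7, and the ring is gone with them. No pair of atoms on the right-hand side is joined that was unjoined on the left-hand side. The new bonds are multiple bonds between atoms already linked: N8-C9 rises to a double bond, C7-C5 rises to a double bond, and C1-O6 rises to a triple bond, while C5-C9 drops to a single bond. The one group that is changed is a trifluoromethyl group in the trifluoromethyl member and a 2-fluorophenyl group in the 2-fluorophenyl member. It stands on C9 on both sides of each reaction. C9 is an end of N8-C9 and of C5-C9, and it is next to N8, an end of the broken N8-C1. On the left-hand side, N8 stands between C9 and C1, and C5 stands between C9 and C7.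

Which member has the lower, that is the more negative, reaction energy is said only for differences above 1.0 kcal/mol; neither the kind of energy nor the medium changes: each number is an electronic reaction energy in the gas phase; at neither level is a structure relaxed again: reactants and products stand as optimised at B3LYP-D3(BJ)/def2-SVP; either member's reaction energy is a difference between the separate, relaxed molecules of the two sides: right-hand side less left-hand side. The trifluoromethyl member has a reaction energy of 31.2 kcal/mol at B3LYP/def2-SVP, the 2-fluorophenyl member one of 35.1 kcal/mol; the difference comes to 3.9 kcal/mol, and the lower value belongs to the trifluoromethyl member. The reaction energies at B3LYP-D3(BJ)/def2-SVP are 35.2 kcal/mol (the trifluoromethyl member) and 39.1 kcal/mol (the 2-fluorophenyl member), so that the trifluoromethyl member lies 3.9 kcal/mol lower. The difference, the 2-fluorophenyl member's reaction energy less the trifluoromethyl member's, is what a formal exchange would cost or give: the 2-fluorophenyl member's reaction forwards together with the trifluoromethyl member's backwards. The step from B3LYP/def2-SVP to B3LYP-D3(BJ)/def2-SVP changes the reaction energy of the trifluoromethyl member by +4.0 kcal/mol and that of the 2-fluorophenyl member by +4.0 kcal/mol; the difference is +3.9 kcal/mol both times: unchanged to the tenth. For this class the count runs over 202 pairs, which draw on 139 reactions: the median shift of a reaction energy is 3.9 kcal/mol in size, the median change of a difference 0.1 kcal/mol; eight in ten differences change by 0.3 kcal/mol or less; a lower member can be named at B3LYP/def2-SVP in 155 pairs: at B3LYP-D3(BJ)/def2-SVP the same member is lower in 148, the other in none, and the call is too close in 7; that count includes this pair. In the case of one more pair from this class, the difference at B3LYP/def2-SVP serves as the estimate at B3LYP-D3(BJ)/def2-SVP, to within 0.3 kcal/mol eight times out of ten; in 148 of the 155 ranked pairs the lower member stays the same; the 0.1 kcal/mol of a difference compares with 3.9 kcal/mol for a reaction energy on its own: at least double; agreement between the two settings is counted; the accuracy of either level is a separate matter. In this pair the difference is the same to the tenth at both settings, within the rule's 0.3 kcal/mol; at B3LYP/def2-SVP as at B3LYP-D3(BJ)/def2-SVP, the lower reaction energy belongs to the trifluoromethyl member.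

How often such an estimate holds was counted on some computed cases of the class; for further cases it may hold less often.

On the same geometries the more reliable ωB97M-V/def2-TZVP gives reaction energies of +24.4 kcal/mol for the trifluoromethyl member and +28.4 kcal/mol for the 2-fluorophenyl member.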